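In `Clc1ccc(C/[CH:5]=[O+:8]/[BH3-:9])cc1>>Clc1ccc(C[CH2:5][O:8][BH2:9])cc1`, the carbon C5 carries one hydrogen and a methylene group, and that methylene group ties it to a benzene ring with a chlorine atom para to the side chain. C5 is drawn with a double bond to the oxygen O8. O8 bears a formal positive charge and has the boron B9 as its second neighbour. B9 bears a formal negative charge and three hydrogens, and H9 is one of the three. The starting molecule is an aldehyde with a borane unit bound to its carbonyl oxygen. Three bonds separate H9 from C5 along the chain through B9 and O8. In the reaction, H9 moves from boron to carbon: the B9-H9 bond breaks, the H9-C5 bond forms, and C5-O8 drops to a single bond. What is new in the product is a second hydrogen on C5, which makes that carbon a methylene group; O8 and B9 have lost their formal charges, and B9 now bears two hydrogens.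

For this reaction's class there is a card (the numbers of one class's reactions, counted together), made from 44 reactions that we computed ourselves; as drawn, each is a hydride shift from boron to carbon in the Lewis adduct of a borane and a carbonyl compound; all of them start from the adduct of an aldehyde whose formyl group stands on a CH2 group, and borane or dimethylborane, and have their barrier counted from that adduct, not from the free reactants. At ωB97M-V/def2-TZVP//B3LYP-D3(BJ)/def2-SVP in the gas phase, all energies are electronic; a barrier counts from the minimum at the reactant end of the path. From 9.7 kcal/mol to 14.0 kcal/mol run the middle eight tenths of the card's barriers; the median of all is 12.6 kcal/mol. The card's test on itself: each member is left out in turn and given the median of the others; the mean absolute error is 1.6 kcal/mol, and 73% of the estimates lie within two kcal/mol. For this reaction the estimate, the median of the other members, is 12.5 kcal/mol. This reaction's own calculation finds a barrier of 13.6 kcal/mol. This barrier lies inside the span in which eight of ten of the card's barriers lie. The estimate is 1.1 kcal/mol too low; this miss is smaller than the card's mean error, 1.6 kcal/mol. At the saddle point, the card has H9-C5 between 1.92 Å and 2.12 Å in eight of ten reactions and estimates 2.03 Å; calculated: 2.11 Å; the card has B9-H9 between 1.24 Å and 1.26 Å in eight of ten reactions and estimates 1.25 Å; calculated: 1.24 Å.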